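Look with me at the reactant, `C[C-:7]1N[N@H+:8]1[CH2:1]C`, and read off what sits where. You see a three-membered ring made of one carbon and two nitrogens. C7 is the ring carbon; it carries a methyl group and a formal negative charge. N8, bonded directly to C7, carries a formal positive charge, one hydrogen and an ethyl group, and C1 is the methylene carbon of that ethyl group. The other ring nitrogen bears only a hydrogen.

Now the product, `C[C:7]1([CH2:1]C)N[NH:8]1`. What has changed? The ring is still there with the same three atoms, but the ethyl group now stands on C7 beside the methyl group, and both formal charges are gone. Two bonds tell the whole story: C1-N8 breaks, and C7-C1 forms. The ethyl group moves from one ring atom to its direct neighbour.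

What is open, then? How high is the saddle point that the ethyl group has to cross on its way from N8 to C7? What does the cancelling of the two formal charges give back in energy? And how does the answer depend on the level at which you ask? Before any number, a word on conventions: the level is B3LYP-D3(BJ)/def2-SVP in the gas phase and the energies are given in electronic energy, unless something else is named; a barrier is counted from the minimum at the reactant end of the path.

At the level that supplied the geometries, the migration of C1 has a barrier in electronic energy above the minimum at the reactant end of the path at B3LYP-D3(BJ)/def2-SVP in the gas phase that comes to 56.6 kcal/mol. Between the charged ring and the neutral one, the same treatment yields a reaction energy of -55.2 kcal/mol in electronic energy between the minima at the two ends of the path at B3LYP-D3(BJ)/def2-SVP in the gas phase.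

Now keep those structures and ask again, one level at a time. The next level assigns the step a barrier in electronic energy above the minimum at the reactant end of the path at M06-2X/def2-TZVP//B3LYP-D3(BJ)/def2-SVP in the gas phase that comes to 59.3 kcal/mol. Which way is that, and by how much? Here going from B3LYP-D3(BJ)/def2-SVP to M06-2X/def2-TZVP//B3LYP-D3(BJ)/def2-SVP, in electronic energy in the gas phase, raises the barrier, counted from the minimum at the reactant end of the path, by 2.7 kcal/mol. For the two ends of the path you get a reaction energy of -55.3 kcal/mol in electronic energy between the minima at the two ends of the path at M06-2X/def2-TZVP//B3LYP-D3(BJ)/def2-SVP in the gas phase.

One level remains, and for the shift of C1 it returns a barrier in electronic energy above the minimum at the reactant end of the path at ωB97M-V/def2-TZVP//B3LYP-D3(BJ)/def2-SVP in the gas phase that comes to 58.4 kcal/mol. Across the step it finds a reaction energy of -56.0 kcal/mol in electronic energy between the minima at the two ends of the path at ωB97M-V/def2-TZVP//B3LYP-D3(BJ)/def2-SVP in the gas phase. As for the shift against the starting level, going from B3LYP-D3(BJ)/def2-SVP to ωB97M-V/def2-TZVP//B3LYP-D3(BJ)/def2-SVP, in electronic energy in the gas phase, raises the barrier, counted from the minimum at the reactant end of the path, by 1.8 kcal/mol.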